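The reactant `CC(C)(C)[C@H:6]1[CH2:1][CH2:4][C:9]1=O` is a ketone with a four-membered ring. A tert-butyl group sits on C6, the ring carbon bonded to the carbonyl carbon C9, while C1 and C4 are the two ring methylene carbons. The reaction as drawn is `CC(C)(C)[C@H:6]1[CH2:1][CH2:4][C:9]1=O>>CC(C)(C)[CH:6]=[CH2:1].O=[C:9]=[CH2:4]`. Two ring bonds break, C4-C1 and C6-C9. C4-C9 rises to a double bond, and C1-C6 rises to a double bond. The fragments are ketene, `[CH2:4]=[C:9]=O`, which carries C9 and C4, and the alkene `[CH2:1]=[CH:6]C(C)(C)C`, which carries the tert-butyl group on C6.

The forecaster reasoned that the barrier would have to pay for two sigma bonds while the ketene pi system was only partly formed at the saddle point. Opening the small ring should return part of that cost. For the reaction energy, the forecaster reasoned that two sigma bonds would be traded for two carbon-carbon pi bonds. The forecaster expected the fragmentation to remain uphill in electronic energy, since sigma bonds should be stronger than pi bonds and ketene should be a relatively unstable species.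

From here on, the level is ωB97M-V/def2-TZVP//B3LYP-D3(BJ)/def2-SVP in the gas phase and the energies are given in electronic energy, unless something else is named; a barrier is counted from the reactant at its lowest located minimum. For the saddle point of this step, the calculation gives a barrier in electronic energy above the reactant at its lowest located minimum at ωB97M-V/def2-TZVP//B3LYP-D3(BJ)/def2-SVP in the gas phase that comes to 58.2 kcal/mol. The blind forecast of 58.0 kcal/mol for the barrier in electronic energy above the reactant at its lowest located minimum at ωB97M-V/def2-TZVP//B3LYP-D3(BJ)/def2-SVP in the gas phase was 0.2 kcal/mol too low, which counts as a hit. The two products close the step, with a reaction energy in electronic energy between the separate, relaxed molecules of the two sides at ωB97M-V/def2-TZVP//B3LYP-D3(BJ)/def2-SVP in the gas phase that comes to 27.6 kcal/mol. As to the energy of the whole step, the blind forecast of 24.0 kcal/mol for the reaction energy in electronic energy between the separate, relaxed molecules of the two sides at ωB97M-V/def2-TZVP//B3LYP-D3(BJ)/def2-SVP in the gas phase was 3.6 kcal/mol too low.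

The barrier can be quoted in several kinds of energy, each correct for the same saddle point, and they are best taken one term at a time. The first term is vibrational, and the computed value is a barrier in electronic energy with zero-point energy above the reactant at its lowest located minimum at ωB97M-V/def2-TZVP//B3LYP-D3(BJ)/def2-SVP in the gas phase that comes to 56.0 kcal/mol. The enthalpy of activation is the difference in enthalpy between the saddle point and the reactant, the heat taken up at constant pressure in reaching the saddle point, with zero-point energy and thermal motion included. For this step the calculation arrives at a barrier in enthalpy above the reactant at its lowest located minimum at ωB97M-V/def2-TZVP//B3LYP-D3(BJ)/def2-SVP in the gas phase that comes to 56.0 kcal/mol. The move to free energy yields a barrier in free energy (harmonic, 1 atm) above the reactant at its lowest located minimum at ωB97M-V/def2-TZVP//B3LYP-D3(BJ)/def2-SVP in the gas phase that comes to 56.4 kcal/mol. Treating the low modes after Grimme yields a barrier in free energy (low modes after Grimme, 1 atm) above the reactant at its lowest located minimum at ωB97M-V/def2-TZVP//B3LYP-D3(BJ)/def2-SVP in the gas phase that comes to 56.1 kcal/mol. Last comes the standard state. The harmonic treatment gives a barrier in free energy (harmonic, 1 M) above the reactant at its lowest located minimum at ωB97M-V/def2-TZVP//B3LYP-D3(BJ)/def2-SVP in the gas phase that comes to 56.4 kcal/mol. The low-mode treatment gives a barrier in free energy (low modes after Grimme, 1 M) above the reactant at its lowest located minimum at ωB97M-V/def2-TZVP//B3LYP-D3(BJ)/def2-SVP in the gas phase that comes to 56.1 kcal/mol.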